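The step as drawn is `C=[C:9]1[O:7][C:1](=O)[C@@:2]1(C)C(=O)N(C)C>>C=[C:9]=[C:2](C)C(=O)N(C)C.O=[C:1]=[O:7]`. As drawn, from left to right, this step is a loss of carbon dioxide from a 4-alkylidene beta-lactone to an allene.

The reactant `C=[C:9]1[O:7][C:1](=O)[C@@:2]1(C)C(=O)N(C)C` contains a four-membered ring of C1, C2, C9 and O7. C2 is a stereocentre and bears a methyl group and a dimethylamide group, the carbonyl carbon of which is bonded directly to C2. Its two ring neighbours are C1, the carbonyl carbon of the lactone, and C9, which carries an exocyclic methylene group through a carbon-carbon double bond. O7 is the ring oxygen, singly bonded to both C1 and C9. Two bonds break: C2-C1 and O7-C9. C2-C9 rises to a double bond, and C1-O7 rises to a double bond. C1, O7 and the carbonyl oxygen on C1 make up the product `O=C=O`. In the allene `C=[C:9]=[C:2](C)C(=O)N(C)C`, C9 is doubly bonded to both C2 and the methylene carbon, and C2 has three neighbours and is no stereocentre.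

The zero of every barrier is the reactant at its lowest located minimum; barriers are told in electronic energy, at B3LYP-D3(BJ)/def2-SVP; the geometries are those optimised in the gas phase, and a solvent model enters by single-point energies on them. For this step the calculation gives a barrier of 46.4 kcal/mol in the gas phase and of 44.7 kcal/mol in a conductor-like polarizable continuum model of toluene, and the shift is -1.7 kcal/mol. Across the 60 steps counted in this class, the barrier shifts by a median of -1.1 kcal/mol, in eight of ten steps by -1.9 kcal/mol to -0.2 kcal/mol; this step belongs to those counted and lies within that span. With a further step of the class in view, take 1.1 kcal/mol off the value in the gas phase, and the result estimates that step's barrier in the conductor-like model of toluene, in most cases within 0.9 kcal/mol, the farthest that the span runs from its median; the margin is as wide as the shift scatters in the class and says nothing of a model's accuracy; more than half of the median shift is margin here (0.9 kcal/mol of 1.1 kcal/mol): the direction carries to a further step, the size much less so. This step's barrier by the rule is 46.4 kcal/mol less 1.1 kcal/mol, which is 45.3 kcal/mol; the calculation in the conductor-like model of toluene gives 44.7 kcal/mol, and that leaves 0.6 kcal/mol, inside the margin; the barrier in the gas phase, left as it is, lies 1.7 kcal/mol from the value computed in the conductor-like model of toluene.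

How often such an estimate holds was counted on some computed cases of the class; for further cases it may hold less often.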